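How close can someone come to the barrier and the bond lengths of this step from the structures alone?

Let us begin with what the forecaster could see, and what not. It had the reactants, the products and the bonds that change, in this reaction: `c1c(cccc1)C[N:9](Cc1ccccc1)CCC(=O)NO.C=C[CH2:4][Br:5]>>C(C(=O)NO)C[N+:9](Cc1ccccc1)([CH2:4]C=C)Cc1ccccc1.[Br-:5]`. It had no number of the calculation, neither a barrier nor a length.

As drawn, the step is a halide displacement at carbon by a tertiary amine.

Read the drawing with me. In the substrate, N9 bears two benzyl groups and a chain that ends in a hydroxamic acid group. In the allyl bromide, C4 carries Br5 and stands next to a vinyl group. N9-C4 forms and C4-Br5 breaks, so N9 carries a positive charge in the product and Br5 appears as bromide.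

The forecaster reasoned that two neutral partners would give a cation and an anion with nothing around them to ease the charges. It expected the vinyl group and the good leaving group to help somewhat. It thought the two benzyl groups and the substituted ethyl chain would slow the approach of N9 and keep the forming bond somewhat long. The forecaster judged the hydroxamic acid chain to be the key feature. Its acidic hydrogens could reach the bromide as it gained charge, and that contact should bring the barrier noticeably below that of a plain amine alkylation. The forecaster expected C4-Br5 to be stretched beyond its normal length and N9-C4 to be somewhat longer than a finished bond.

Now to the calculation. The source of both geometries and energies is the neural network potential OrbMol v2. For the energies, values are gas-phase electronic energy, counted from the complex of both partners, unless noted.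

The step has a barrier that comes to 29.2 kcal/mol. The blind guess of 17.0 kcal/mol for the barrier ended up 12.2 kcal/mol too low. The path was followed from one initial conformer.

Let us look at the transition state itself. Wiberg bond orders and charges are those of GFN2-xTB. The geometry there has N9-C4-Br5 at 160° in the transition state. The two changing bonds show a bond order of 0.36 for N9-C4 in the transition structure and a bond order of 0.43 for C4-Br5.

Turn now to the bond that breaks. The computation finds C4-Br5 measuring 1.96 Å at the start of the path and a C4-Br5 distance of 2.59 Å at the transition state. The forecast of 2.48 Å for C4-Br5 ended up 0.11 Å too short.

For the bond that forms, the optimised structures have N9-C4 at 1.52 Å at the path's end and an N9-C4 distance of 1.99 Å in the transition state. The guess of 2.10 Å for N9-C4 turned out 0.11 Å too long. The potential approximates ωB97M-V/def2-TZVPD.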